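`N[CH:9]1[NH:6][N:5]=[N:3][CH2:7]1`

Start with the ring as drawn, and tell me what you see. It has five atoms. C9 carries an amino group and is joined to N6, which bears a hydrogen, and to the methylene carbon C7. N5 and N3 share the drawn double bond, and N3 closes the ring at C7. Here is the step we will run in our heads: `N[CH:9]1[NH:6][N:5]=[N:3][CH2:7]1>>[H]/[N:6]=[CH:9]/N.[N-:5]=[N+:3]=[CH2:7]`.

Which bonds must go? Two break, N6-N5 and C9-C7, and the ring falls into two fragments. One fragment holds C7, N3 and N5; the other holds N6, C9 and the amino group. C9-N6 rises to a double bond, and so does C7-N3.

What should you expect from the structures alone? The forecaster reasoned that a stretched C9-C7 would put positive charge on C9 and that both nitrogens there would stabilise it. The negative charge left on C7 should spread onto the azo unit, and the charge on N5 should then expel N6. The forecaster concluded that C9-C7 would change before N6-N5. It reasoned that the path would run in two stages, with the carbon-carbon bond giving way and the nitrogen-nitrogen bond going next. The forecaster assumed an uphill step dominated by bond breaking, and it expected a late transition state. The forecaster judged that the stabilised charges should ease the barrier and that the carbon-carbon bond should still cost energy.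

Now let us walk the path. Barriers are counted from the minimum at the reactant end of the path; unless something else is named they are given in electronic energy, in the gas phase, at B3LYP-D3(BJ)/def2-SVP. Bond orders are Wiberg bond orders in the IAO basis. Keep your eye on N6-N5 and C9-C7: 50% into the stretch of the path in which the bonds change, the electronic energy at B3LYP-D3(BJ)/def2-SVP in the gas phase stands at 37.1 kcal/mol above the minimum at the reactant end of the path; N6-N5 is 2.12 Å long (bond order 0.49), C9-C7 is 1.85 Å long (0.68).

Where does the transition state lie? The transition state comes at 61% of the stretch of the path in which the bonds change. On its place along the path, the blind forecast that the transition state would be late holds: judged by how far the bond changes have come, the transition state is late.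

How high does it stand? The saddle point carries a barrier in electronic energy above the minimum at the reactant end of the path at B3LYP-D3(BJ)/def2-SVP in the gas phase that comes to 39.9 kcal/mol. Beside it stands a barrier in electronic energy above the minimum at the reactant end of the path at ωB97M-V/def2-TZVP//B3LYP-D3(BJ)/def2-SVP in the gas phase that comes to 45.2 kcal/mol. The blind forecast of 30.0 kcal/mol for the barrier in electronic energy above the minimum at the reactant end of the path at B3LYP-D3(BJ)/def2-SVP in the gas phase came out 9.9 kcal/mol too low.

And the timing of the two breaking bonds? N6-N5 is half changed at 43% of the stretch of the path in which the bonds change, and C9-C7 is half changed at 60% of that stretch. The blind forecast that C9-C7 would change before N6-N5 along the path has the numbers leaning against it: they put N6-N5 ahead, though not by enough on every measure for a firm call. The shape of the path: the forecast that the path would run in two stages does not hold: along the path the bonds change in one stage.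

Look once more at N6-N5 and C9-C7: 99% into the stretch of the path in which the bonds change, the electronic energy at B3LYP-D3(BJ)/def2-SVP in the gas phase stands at 23.6 kcal/mol above the minimum at the reactant end of the path; N6-N5 is 2.53 Å long (bond order 0.04), C9-C7 is 2.55 Å long (0.07). At 99% of that stretch the path is not yet at its end: the energy there lies 12.8 kcal/mol above the minimum at the product end of the path. The calculation gives a reaction energy of 10.8 kcal/mol in electronic energy between the minima at the two ends of the path at B3LYP-D3(BJ)/def2-SVP in the gas phase.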